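`C[CH3:7].[H]/N=[C-:4]/[NH+:9]=[N:6]\[H]`

Bonds to make and break, by label, are C7-C4, N6-H7, C7-H7 and N9-N6, and they belong to this reaction: `C[CH3:7].[H]/N=[C-:4]/[NH+:9]=[N:6]\[H]>>[H]/N=[C:4](/[NH:9][NH2:6])[CH2:7]C`. The steps of one class all share one pattern of changing bonds between the same elements; in this step a carbon-carbon bond forms, a hydrogen-nitrogen bond forms, a carbon-hydrogen bond breaks and a nitrogen-nitrogen double bond becomes a single bond; the members are steps that start from two molecules, taken from a public data set and computed anew. The sorting looks at the changing bonds and at which of them share an atom, at nothing beyond in the molecules; the members hold up to 9 non-hydrogen atoms.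

Ethane supplies C7 and H7. C7 is a methyl carbon: it bears H7, two other hydrogens and the second methyl group. The partner is an open chain of four heavy atoms, starting from an imine nitrogen with one hydrogen. C4 is the second atom of the chain and has no hydrogen: it has a double bond to the imine nitrogen, a single bond to N9 and a formal minus charge. N9 carries one hydrogen and the formal plus charge, and N6, at the far end of the chain, carries one hydrogen and a double bond to N9. The two formal charges stand on neighbouring atoms, and the molecule as a whole is neutral.

C7-C4 is the new bond between the two molecules. C7-H7 breaks, N6 takes up H7 as the new N6-H7 bond, and N9-N6 drops to a single bond. In the product, which has no formal charges, C4 bears an ethyl group through C7, and N6 closes the chain with two hydrogens, H7 among them.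

The two barriers told here count from the separated molecules; in this class two molecules meet at the saddle point; all at B3LYP-D3(BJ)/def2-SVP in the gas phase, the geometries and harmonic frequencies too. Zero-point energy is what a molecule's vibrations keep at absolute zero; a barrier takes in its change from starting point to saddle point. This step's barrier is 19.4 kcal/mol in electronic energy and 18.3 kcal/mol with zero-point energy: a correction of -1.1 kcal/mol. Among 36 steps of this class the correction runs from -2.0 kcal/mol to -0.4 kcal/mol in four cases of five, with -1.1 kcal/mol as its median; the step told here lies inside that range. The rule to carry over: electronic barrier less 1.1 kcal/mol gives the barrier with zero-point energy, within 0.9 kcal/mol for at least four in five counted steps. Applied here the rule yields 18.3 kcal/mol, the calculation 18.3 kcal/mol; that leaves 0.0 kcal/mol, which is inside the margin.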